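Start with what sits around the reacting atoms in `CC[C@@H:2]([C:1](C)=[O:9])[Si:8](C)(C)C`. C2 carries an ethyl group, one hydrogen, the trimethylsilyl group through Si8, and the acetyl carbon C1. C1 bears a methyl group and the carbonyl oxygen O9. In the product `CC/[CH:2]=[C:1](/C)[O:9][Si:8](C)(C)C` the silyl group sits on oxygen. Si8-C2 breaks and Si8-O9 forms in the same step. C2-C1 rises to a double bond, while C1-O9 drops to a single bond. What comes out is a silyl enol ether with three substituents on its alkene.

How high should the climb be? The forecaster pictured a four-membered arrangement of C2, C1, O9 and Si8, with silicon expected to become five-coordinate while it bridges carbon and oxygen. It reasoned that such a tight arrangement should be costly to reach. The forecaster argued that silicon should tolerate an extra neighbour better than carbon would, and that this should keep the climb from being prohibitive. For the energy balance, the forecaster reasoned that a stronger bond from silicon to oxygen would replace the bond from silicon to carbon. It thought that the swap of the carbonyl pi bond for a weaker alkene pi bond would offset this only in part, so a clear release of energy was expected.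

Now to the energies, and one convention for them: energies are given in electronic energy at ωB97M-V/def2-TZVP//B3LYP-D3(BJ)/def2-SVP in the gas phase, unless something else is named, and a barrier is counted from the reactant at its lowest located minimum. For this silyl shift the calculation finds a barrier of 34.1 kcal/mol in electronic energy above the reactant at its lowest located minimum at ωB97M-V/def2-TZVP//B3LYP-D3(BJ)/def2-SVP in the gas phase. On the height of the climb, the blind forecast of 34.0 kcal/mol for the barrier in electronic energy above the reactant at its lowest located minimum at ωB97M-V/def2-TZVP//B3LYP-D3(BJ)/def2-SVP in the gas phase came out 0.1 kcal/mol too low, which counts as a hit. The balance between the two sides is a reaction energy in electronic energy between the separate, relaxed molecules of the two sides at ωB97M-V/def2-TZVP//B3LYP-D3(BJ)/def2-SVP in the gas phase that comes to -10.3 kcal/mol. The blind forecast of -17.0 kcal/mol for the reaction energy in electronic energy between the separate, relaxed molecules of the two sides at ωB97M-V/def2-TZVP//B3LYP-D3(BJ)/def2-SVP in the gas phase came out 6.7 kcal/mol too low.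

The same saddle point can be priced with other methods. With the saddle point and the minima on both sides kept as optimised at B3LYP-D3(BJ)/def2-SVP, the barrier in electronic energy above the reactant at its lowest located minimum in the gas phase comes to 37.8 kcal/mol at B3LYP-D3(BJ)/def2-SVP, 36.7 kcal/mol at B3LYP-D3(BJ)/6-31G(d), 36.0 kcal/mol at M06-2X/6-31G(d), 40.4 kcal/mol at ωB97X-D/6-311+G(d,p) and 34.1 kcal/mol at ωB97M-V/def2-TZVP. Against the geometry's own method, going from B3LYP-D3(BJ)/def2-SVP to B3LYP-D3(BJ)/6-31G(d)//B3LYP-D3(BJ)/def2-SVP, in electronic energy in the gas phase, lowers the barrier, counted from the reactant at its lowest located minimum, by 1.1 kcal/mol. Likewise, going from B3LYP-D3(BJ)/def2-SVP to M06-2X/6-31G(d)//B3LYP-D3(BJ)/def2-SVP, in electronic energy in the gas phase, lowers the barrier, counted from the reactant at its lowest located minimum, by 1.8 kcal/mol. For the fourth method, going from B3LYP-D3(BJ)/def2-SVP to ωB97X-D/6-311+G(d,p)//B3LYP-D3(BJ)/def2-SVP, in electronic energy in the gas phase, raises the barrier, counted from the reactant at its lowest located minimum, by 2.6 kcal/mol.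

The surroundings come at the end. For the nitrile solvent, going from the gas phase to a conductor-like polarizable continuum model of acetonitrile at B3LYP-D3(BJ)/def2-SVP, in electronic energy, raises the barrier, counted from the reactant at its lowest located minimum, by 1.5 kcal/mol, and going from the gas phase to the SMD (solvation model based on density) continuum model of acetonitrile at B3LYP-D3(BJ)/def2-SVP, in electronic energy, raises the barrier, counted from the reactant at its lowest located minimum, by 1.2 kcal/mol. For the aromatic solvent, going from the gas phase to a conductor-like polarizable continuum model of toluene at B3LYP-D3(BJ)/def2-SVP, in electronic energy, moves the barrier, counted from the reactant at its lowest located minimum, by 0.8 kcal/mol, which counts as about the same, and going from the gas phase to the SMD (solvation model based on density) continuum model of toluene at B3LYP-D3(BJ)/def2-SVP, in electronic energy, moves the barrier, counted from the reactant at its lowest located minimum, by 0.5 kcal/mol, which counts as about the same.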